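The bonds to track in `O=C1C[C@@H]2[C@]3([C@H](CC[C@@H]2C(C)(C3)C)C(OC)=O)[C:7]1=[CH2:4].F[C:9](F)F>>[C@@H]1(C(OC)=O)[C@]23[C@H]([C@@H](C(C)(C2)C)CC1)CC(=O)[C:7]3[CH2:4][C:9](F)(F)F` are C4-C9 and C4-C7. C4-C9 forms, C4-C7 becomes single, and nothing breaks as drawn. The step is an addition of a carbon radical at the methylene end of an alkene that bears a carbonyl group.

Who sits where: C4 is the methylene carbon and bears only hydrogens besides C7. C7 carries C4 and is bonded to the ketone carbon and to a quaternary ring carbon. The ester group stands on a ring carbon next to that quaternary carbon. C9 is the radical carbon of the trifluoromethyl radical and bears three fluorines. In the product, C7 has three bonds, to C4, the ketone carbon and the quaternary ring carbon, and C4 is a methylene group between C7 and C9.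

Two things to pin down at the saddle point. How long is C4-C9 there? And how far has C4-C7 moved from a double bond? The transition state has C4-C9 of length 2.54 Å in the transition state and C4-C7 measuring 1.33 Å in the transition state. The other two pictures of C4-C7 are C4-C7 measuring 1.33 Å at the reactant end of the path and C4-C7 measuring 1.49 Å at the path's end. For the new bond, the comparison is C4-C9 measuring 1.51 Å at the product end of the path.

Now the energy questions: how high does the barrier lie, and where does the step come out? For the energies, gas-phase electronic energy is meant, measured from the complex of both partners. A neural network potential named OrbMol v2 produced both geometries and energies. The calculation shows a barrier that comes to 1.3 kcal/mol. The balance of the step comes out as a reaction energy of -46.6 kcal/mol between the path's two minima. A single arrangement and conformer of the partners was followed, and a lower one is not ruled out. The potential mimics ωB97M-V with def2-TZVPD.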